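`COC(=O)[C:7]1=[C:4](OC(C)=O)[N:3](C)[C:2](=[O:6])[C:5]1=[O:1]>>COC(=O)[C:7](/[C:4](OC(C)=O)=[N:3]/C)=[C:5]=[O:1].[C-:2]#[O+:6]`

`COC(=O)[C:7]1=[C:4](c2ccccc2F)[N:3](C)[C:2](=[O:6])[C:5]1=[O:1]>>COC(=O)[C:7](/[C:4](c1ccccc1F)=[N:3]/C)=[C:5]=[O:1].[C-:2]#[O+:6]`

Taken from left to right as drawn, the one reaction is a loss of carbon monoxide from a pyrrole-2,3-dione to an imidoylketene and so is the other.

In the acetoxy member and the 2-fluorophenyl member alike, the left-hand side is one molecule built on a five-membered ring of N3, C2, C5, C7 and C4. C2 and C5 are carbonyl carbons, bearing O6 and O1, a methyl group stands on N3, and a methyl ester group stands on C7. The right-hand side of each reaction holds two molecules: carbon monoxide, made up of C2 and O6, and an open-chain imidoylketene with the atom sequence O1, C5, C7, C4, N3.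

Two bonds of the left-hand side are gone on the right: N3-C2 and C2-C5. C2-O6, a carbonyl bond on the left, is drawn as the triple bond of carbon monoxide on the right. N3-C4 rises to a double bond, C5-C7 rises to a double bond, and C7-C4 drops to a single bond.

The one group that differs is the substituent on C4: the acetoxy member has an acetoxy group, bound through its oxygen, and the 2-fluorophenyl member has a 2-fluorophenyl group, bound through a ring carbon. On both sides this group stands directly on C4, an atom of N3-C4 and C7-C4. It is next to N3, one end of the broken N3-C2, and C2 and C5 each lie two bonds from C4.

Right-hand side less left-hand side, taken between the separate, relaxed molecules of the two sides: that is either member's reaction energy; a difference of 1.0 kcal/mol or less is too close to call; above that, the lower reaction energy is the more negative or less positive one; in the solvent model no structure is relaxed again: reactants and products stand as optimised in the gas phase; neither the kind of energy nor the level changes: each number is an electronic reaction energy at B3LYP-D3(BJ)/def2-SVP.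

In the gas phase the reaction energy of the acetoxy member is 35.4 kcal/mol and that of the 2-fluorophenyl member 39.1 kcal/mol; the acetoxy member's reaction energy is the lower of the two, by 3.7 kcal/mol.

In a conductor-like polarizable continuum model of acetonitrile, 40.4 kcal/mol is computed as the reaction energy of the acetoxy member, 44.9 kcal/mol as that of the 2-fluorophenyl member; the two differ by 4.5 kcal/mol, with the acetoxy member the lower.

Subtracting the acetoxy member's reaction energy from the 2-fluorophenyl member's gives the energy of a formal exchange: the 2-fluorophenyl member's reaction forwards, the acetoxy member's backwards.

The acetoxy member's reaction energy shifts by +5.0 kcal/mol between the gas phase and the conductor-like model of acetonitrile; the 2-fluorophenyl member's shifts by +5.8 kcal/mol; that takes the difference from +3.7 kcal/mol to +4.5 kcal/mol: a change of 0.8 kcal/mol.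

For this class the count runs over 202 pairs, which draw on 139 reactions: a reaction energy shifts by 4.5 kcal/mol in the median, a difference by 0.7 kcal/mol (sizes only); eight in ten differences change by 1.6 kcal/mol at most; a lower member can be named in the gas phase in 150 pairs: in the conductor-like model of acetonitrile the same member is lower in 135, the other in none, and the call is too close in 15; this pair is part of that count.

In the case of one more pair from this class, estimate the difference in the conductor-like model of acetonitrile by the one in the gas phase; eight times out of ten the two lie within 1.6 kcal/mol; in 135 of the 150 ranked pairs the lower member stays the same; one reaction energy alone shifts by 4.5 kcal/mol in the median, at least double the 0.7 kcal/mol of a difference; the 1.6 kcal/mol reflects how the differences scatter, not how accurate the continuum model is.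

This pair's own difference changes by 0.8 kcal/mol between the two settings, within the rule's 1.6 kcal/mol; the acetoxy member stays the lower member, in the gas phase and in the conductor-like model of acetonitrile.

How often such an estimate holds was counted on some computed cases of the class; for further cases it may hold less often.

With the geometries unchanged, a better level, ωB97M-V/def2-TZVP, gives gas-phase reaction energies of +25.0 kcal/mol for the acetoxy member and +28.4 kcal/mol for the 2-fluorophenyl member.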